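Let me read what is drawn before I touch any energy. The step on the page is `CCCC[S:2]C.C1C[CH:9]([Br:1])C1>>CCCC[S@@+:2](C)[CH:9]1CCC1.[Br-:1]`. S2 carries a butyl group and a methyl group. C9 carries Br1, one hydrogen and two ring carbons. That ring has four carbons. It stays whole on the right. There S2 carries three carbon groups and a positive charge. Br1 stands alone as an anion. I commit to this: the new bond is S2-C9, and C9-Br1 breaks. No other bond changes. Two neutral molecules go in, and a cation and an anion come out.

As drawn, from left to right, this step is a bimolecular alkylation of a sulfide by an alkyl halide to a sulfonium salt.

Before any number, I ask what a forecaster made of these structures. The forecaster reasoned that backside attack at a secondary carbon would be slower than at a methyl or primary carbon. It thought the small ring would resist the flattening at C9 that the attack should demand. From those two points one would expect a barrier above that of an open-chain secondary case. For the energy of the step, the forecaster assumed that the polar medium would pay back a good deal of the cost of separating charge. It judged that the weak bond from sulfur to a secondary carbon would leave the loss of the carbon-bromine bond unpaid. It expected the products to lie above the reactants.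

Now I need an energy. The level is ωB97M-V/def2-TZVP//B3LYP-D3(BJ)/ma-def2-SVP (with p functions on hydrogen) in a conductor-like polarizable continuum model of acetonitrile and the energies are given in electronic energy, unless something else is named; a barrier is counted from the separated molecules; the geometries were optimised in that medium too. The calculation arrives at a barrier in electronic energy above the separated molecules at ωB97M-V/def2-TZVP//B3LYP-D3(BJ)/ma-def2-SVP (with p functions on hydrogen) in a conductor-like polarizable continuum model of acetonitrile that comes to 20.9 kcal/mol. The blind forecast of 29.0 kcal/mol for the barrier in electronic energy above the separated molecules at ωB97M-V/def2-TZVP//B3LYP-D3(BJ)/ma-def2-SVP (with p functions on hydrogen) in a conductor-like polarizable continuum model of acetonitrile was 8.1 kcal/mol too high.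

Next I turn to the other methods. Keeping the structures of the saddle point and of the minima on both sides as B3LYP-D3(BJ)/ma-def2-SVP (with p functions on hydrogen) gave them, the barrier in electronic energy above the separated molecules in a conductor-like polarizable continuum model of acetonitrile is 14.1 kcal/mol at B3LYP-D3(BJ)/ma-def2-SVP (with p functions on hydrogen), 15.2 kcal/mol at B3LYP-D3(BJ)/def2-TZVP, 19.0 kcal/mol at PBE0-D3(BJ)/def2-TZVP, 21.9 kcal/mol at ωB97X-D/def2-TZVP and 20.9 kcal/mol at ωB97M-V/def2-TZVP.

Now I follow the step to its end. I start with a reaction energy of -12.0 kcal/mol in electronic energy between the minima at the two ends of the path at B3LYP-D3(BJ)/ma-def2-SVP (with p functions on hydrogen) in a conductor-like polarizable continuum model of acetonitrile. The step also has a reaction energy of -11.7 kcal/mol in electronic energy between the minima at the two ends of the path at ωB97M-V/def2-TZVP//B3LYP-D3(BJ)/ma-def2-SVP (with p functions on hydrogen) in a conductor-like polarizable continuum model of acetonitrile. Then comes a reaction energy of -8.6 kcal/mol in electronic energy between the separate, relaxed molecules of the two sides at ωB97M-V/def2-TZVP//B3LYP-D3(BJ)/ma-def2-SVP (with p functions on hydrogen) in a conductor-like polarizable continuum model of acetonitrile. The blind forecast of 9.0 kcal/mol for the reaction energy in electronic energy between the separate, relaxed molecules of the two sides at ωB97M-V/def2-TZVP//B3LYP-D3(BJ)/ma-def2-SVP (with p functions on hydrogen) in a conductor-like polarizable continuum model of acetonitrile was 17.6 kcal/mol too high.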